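`C[C:1]1=[CH:9][C:5](=O)[CH:8](C)C1`

Four atoms make up the ring in which the bonds change: C1, C9, C5 and C8. That is where a careful reader looks, and everything else in the molecule is left alone for now.

The reactant `C[C:1]1=[CH:9][C:5](=O)[CH:8](C)C1` is a five-membered ring. C1 carries a methyl group and is drawn with a double bond to C9. C9 is joined to the carbonyl carbon C5, and C5 is joined to C8, which carries the other methyl group. One unlabelled methylene carbon links C8 back to C1. The product is `C[C:1]1([CH:9]=[C:5]=O)C[CH:8]1C`. In it C8-C1 forms, so a three-membered ring closes from C1, C8 and that methylene carbon. C8-C5 breaks, and C5 is left outside the ring with oxygen on one side and C9 on the other. C1-C9 drops to a single bond, and C5-C9 rises to a double bond. In effect C8 lets go of C5 and takes hold of C1.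

What has to be known? How long are C8-C1 and C8-C5 at given places along the way, and how much bonding is left in each? Where does the transition state lie? How high is the top? Does the change come in one stage or in several?

Two conventions are needed, or the numbers mean nothing. On bonding: by bond order is meant the Wiberg bond order in the IAO basis, by charge the IAO charge. On energy: unless something else is named, an energy here is an electronic energy at B3LYP-D3(BJ)/def2-SVP in the gas phase, and a barrier is counted from the minimum at the reactant end of the path.

Start on the reactant side and look at the two distances from C8, one to C5 and one to C1. The calculation finds that at 26% of the stretch of the path in which the bonds change the electronic energy at B3LYP-D3(BJ)/def2-SVP in the gas phase is 61.8 kcal/mol above the minimum at the reactant end of the path, with C8-C1 at 2.18 Å (bond order 0.06), C8-C5 at 2.02 Å (0.68).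

How far along must one go to find each bond at the middle of its change? For the bond to the carbonyl carbon, C8-C5 reaches half of its change at 41% of the stretch of the path in which the bonds change. For the bond that closes the small ring, C8-C1 reaches half of its change at 54% of that stretch.

Where is the top of the path? According to the computed path, the transition state comes at 53% of that stretch. A second way of asking is by the bonds themselves, and there judged by how far the bond changes have come, the transition state is late.

How high is it? The saddle point stands for a barrier of 81.6 kcal/mol in electronic energy above the minimum at the reactant end of the path at B3LYP-D3(BJ)/def2-SVP in the gas phase. A single method is a thin basis for a height, and a second treatment on the same geometry yields a barrier of 85.6 kcal/mol in electronic energy above the minimum at the reactant end of the path at ωB97M-V/def2-TZVP//B3LYP-D3(BJ)/def2-SVP in the gas phase.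

Is there any pause or second episode in the bond changes? In the calculation, along the path the bonds change in one stage.

What remains is the product side. Look again at the same two distances from C8, now beyond the top, and at the energy there: at 77% of the stretch of the path in which the bonds change the electronic energy at B3LYP-D3(BJ)/def2-SVP in the gas phase is 73.4 kcal/mol above the minimum at the reactant end of the path, with C8-C1 at 1.89 Å (bond order 0.74), C8-C5 at 2.54 Å (0.09).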